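The forecaster had the structures, the bonds that change, the level and the medium. It had no number from the calculation. I start where it started, with the drawing: `C[S@:4](=O)[O:1][CH2:6][C:9](Cl)=[CH2:2]>>C[S@@:4](=O)([CH2:2][C:9](Cl)=[CH2:6])=[O:1]`.

The step drawn here, read from left to right, is a [2,3] rearrangement of an allyl sulfinate to an allyl sulfone.

I read the left side atom by atom. S4 carries a methyl group, one doubly bonded oxygen and O1. O1 is joined to C6. C6 is joined to C9. C9 bears the chlorine and is double-bonded to C2, a methylene end. Now the right side. S4 still carries the methyl group and that oxygen, but it is now joined to C2, and O1 is doubly bonded to it. The chlorine stays on C9.

So I can name the changes. C2-S4 forms. C6-O1 breaks. O1-S4 rises to a double bond. C2-C9 drops to a single bond. C9-C6 rises to a double bond. The reacting atoms form a ring of five atoms at the transition state: S4, O1, C6, C9 and C2.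

Next, the forecaster's line of thought, as it went. The forecaster reasoned that the sulfone should be much more stable than the ester. It reasoned that two strong sulfur-oxygen double bonds should drive the step. The forecaster inferred an early transition state from that driving force. It expected C6-O1 to be only partly stretched at that point. It expected C2-S4 to be still long. The forecaster thought the chlorine on C9 would withdraw electron density from the allyl fragment. It reasoned that this would make C2 a weaker partner for sulfur, which is probably mistaken, since sulfur attacks with its lone pair and should favour an electron-poor carbon. It reasoned that the same chlorine would also ease the charge on the allyl unit as oxygen leaves, which is probably mistaken too, since that charge should be positive and a chlorine on the middle carbon tends to destabilise it. The forecaster concluded that these two effects would roughly cancel. On that footing the forecaster guessed a figure for the barrier and a length for each of the two bonds.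

Now I turn to the calculation. I fix the convention before any energy. Energies are given in electronic energy at ωB97M-V/def2-TZVP//B3LYP-D3(BJ)/def2-SVP in the gas phase, unless something else is named, and a barrier is counted from the reactant at its lowest located minimum.

I take the two ends of the path first. The calculation gives a -10.9 kcal/mol reaction energy in electronic energy between the separate, relaxed molecules of the two sides at ωB97M-V/def2-TZVP//B3LYP-D3(BJ)/def2-SVP in the gas phase.

Then the climb. Between those ends stands a 37.5 kcal/mol barrier in electronic energy above the reactant at its lowest located minimum at ωB97M-V/def2-TZVP//B3LYP-D3(BJ)/def2-SVP in the gas phase. The blind forecast of 27.0 kcal/mol for the barrier in electronic energy above the reactant at its lowest located minimum at ωB97M-V/def2-TZVP//B3LYP-D3(BJ)/def2-SVP in the gas phase lies 10.5 kcal/mol under the calculated value.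

I move to the saddle point itself. It is a true one, with a single imaginary frequency of 359i cm-1. What moves in that mode? C6-O1 makes up 85% of the stretching of the two forming and breaking bonds in the imaginary mode. C2-S4 makes up 15% of the stretching of the two forming and breaking bonds in the imaginary mode.

The lengths come now, the breaking bond to begin with. The optimised path has C6-O1 at 1.42 Å at the reactant end of the path. Then comes C6-O1 at 2.02 Å at the transition state. The forecast of 2.02 Å for C6-O1 is exactly the calculated value and counts as a hit.

Now the forming bond. The path ends with C2-S4 at 1.84 Å at the product end of the path. Then I go back to the saddle point, where I find C2-S4 at 2.51 Å at the transition state. The forecast of 2.50 Å for C2-S4 is 0.01 Å shorter than the calculated value and counts as a hit.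

Lengths are settled. I want bond orders and charges too. The charges are IAO charges and the bond orders are of Wiberg's kind, in the IAO basis, at B3LYP-D3(BJ)/def2-SVP.

I begin with the two drawn changes. The saddle point carries a C2-S4 bond order of 0.24 at the transition state and a C6-O1 bond order of 0.39. The allyl frame has a C9-C6 bond order of 1.39 and a C2-C9 bond order of 1.48. Between sulfur and oxygen I find an O1-S4 bond order of 1.00.

Charges go in pairs, one atom at a time. The oxygen shows -0.56 e on O1 at the reactant end of the path and -0.74 e on O1 at the transition state. The sulfur shows 1.23 e on S4 at the reactant end of the path and 1.45 e on S4 at the transition state.

How far has each bond come? C2-S4 has covered 32% of the way to its product bond order. C6-O1 has covered 60% of the way to its product bond order. C6-O1 is further along than C2-S4 at the transition state.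

What is the sequence? Along the path C6-O1 changes before C2-S4.

How many stages are there? Along the path the bonds change in one stage.

One question remains, where the saddle point stands on the whole. On average the two forming and breaking bonds stand at 46% of their change in bond order at the transition state. The blind forecast that the transition state would be early does not hold: this is a central transition state.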